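On the reactant side there is a benzene ring with an acetate ester group and, meta to it, an allyl ether oxygen.

`CC(=O)Oc1c[c:7]([O:8][CH2:6][CH:2]=[CH2:4])[cH:1][cH:5][cH:9]1>>CC(=O)OC1=C[C:7](=[O:8])[C@H:1]([CH2:4][CH:2]=[CH2:6])[CH:5]=[CH:9]1`

As drawn, the allyl group leaves the ether oxygen and its far end lands on a ring carbon next to the ether carbon, giving a cyclohexadienone: C1-C4 forms and O8-C6 breaks.

Bond by bond, the Wiberg order (IAO basis, at B3LYP-D3(BJ)/def2-SVP) at the reactant end of the path, then at the transition state, then at the product end: C1-C4 0.00, 0.33, 0.94; O8-C6 0.94, 0.25, 0.00; C7-O8 1.06, 1.46, 1.77; C6-C2 1.02, 1.53, 1.97; C1-C7 1.37, 1.17, 0.96; C2-C4 1.97, 1.43, 1.03; C1-C5 1.42, 1.28, 1.03; C5-C9 1.45, 1.57, 1.81.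

O8-C6 is the link from the ether oxygen to the allyl methylene, and C1-C4 joins the ring carbon ortho to the ether with the terminal alkene carbon. In the calculation, of the bonds that form or break, O8-C6, which breaks, has come furthest at the transition state, 74% of its change in bond order, and C1-C4, which forms, least, 35%.

The transition state has a single imaginary frequency of 345i cm-1; of the stretching of the two forming and breaking bonds in that mode C1-C4 makes up the largest share, 56%.

Again reactant end, transition state, product end of the path: the labelled atoms' IAO charges, at B3LYP-D3(BJ)/def2-SVP, in e: C1 -0.21, -0.17, -0.16; C7 0.21, 0.28, 0.35; O8 -0.33, -0.46, -0.43; C6 -0.04, -0.16, -0.30; C2 -0.13, -0.16, -0.12; C4 -0.29, -0.20, -0.22; C5 -0.12, -0.12, -0.09; C9 -0.18, -0.17, -0.17.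

O8 is the ether oxygen that ends up as the ketone oxygen, and C6 is the methylene attached to it that ends up as the terminal alkene carbon of the product. The computed charges show that on the way to the transition state O8 and C6 have become more negative by 0.13 e and 0.12 e: the two largest such shifts among the labelled atoms.

Added up over the changing bonds that end at one atom, the Wiberg orders at the reactant end of the path, at the transition state and at the product end come to: O8 (O8-C6 and C7-O8): 2.00, 1.71, 1.77, at the transition state neither lowest nor highest by as much as 0.10; C6 (O8-C6 and C6-C2): 1.96, 1.78, 1.97, lowest at the transition state.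

For the move of the allyl group from O8 to C1 through a boat-shaped six-membered ring, the calculation finds a barrier of 43.7 kcal/mol in electronic energy above the reactant at its lowest located minimum at ωB97M-V/def2-TZVP//B3LYP-D3(BJ)/def2-SVP in the gas phase.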